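`C[C:3](=[O:4])[CH:1]=[C:5]=[O:7].C[Si](C)(C)[C:10]#[CH:6]>>C[Si](C)(C)[c:10]1[c:5](=[O:7])[cH:1][c:3](C)[o:4][cH:6]1`

`C[C:3](=[O:4])[CH:1]=[C:5]=[O:7].FC(F)(F)[C:10]#[CH:6]>>C[c:3]1[o:4][cH:6][c:10](C(F)(F)F)[c:5](=[O:7])[cH:1]1`

Taken from left to right as drawn, the one reaction is a [4+2] cycloaddition of an alpha-oxoketene with an alkyne to a 4H-pyran-4-one and so is the other.

The two reactions differ in one group alone, the substituent on C10 of the alkyne: a trimethylsilyl group in the trimethylsilyl member, a trifluoromethyl group in the trifluoromethyl member. On the left-hand side of each reaction stand two separate molecules: the alpha-oxoketene, with C3 double-bonded to O4 and C1 double-bonded to C5, which carries O7, and the alkyne, with a triple bond between C10 and C6, where C6 bears hydrogen. On the right-hand side stands one molecule, built on a six-membered ring that runs through O4, C6, C10, C5, C1 and C3. Two bonds form, O4-C6 and C5-C10, and no bond between two atoms breaks. O4-C3 drops to a single bond, and C1-C5 drops to a single bond. C3-C1 rises to a double bond. C6-C10 is a triple bond on the left-hand side and a double bond on the right-hand side. The changed group sits directly on C10, an atom whose bonds change: on the left-hand side at one end of the triple bond, on the right-hand side on a ring carbon joined to C5 through the new bond and to C6.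

The structures of reactants and products were optimised once, at B3LYP-D3(BJ)/def2-SVP, and their harmonic frequencies come from that level too; reaction energies are ranked with their signs, the more negative being the lower, and not ranked at 1.0 kcal/mol or less apart; for both members the reaction energy is taken between the separate, relaxed molecules of the two sides, right-hand side less left-hand side; the four reaction energies are computed at B3LYP-D3(BJ)/def2-SVP for the gas phase; in the zero-point-corrected energy each molecule's electronic energy is raised by the zero-point energy of its harmonic vibrations.

In electronic energy, -60.9 kcal/mol is computed as the reaction energy of the trimethylsilyl member, -68.6 kcal/mol as that of the trifluoromethyl member; the two differ by 7.7 kcal/mol, with the trifluoromethyl member the lower.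

The trimethylsilyl member has a reaction energy of -55.1 kcal/mol in the zero-point-corrected energy, the trifluoromethyl member one of -62.9 kcal/mol; the trifluoromethyl member's reaction energy is the lower of the two, by 7.8 kcal/mol.

Run the trifluoromethyl member's reaction forwards and the trimethylsilyl member's backwards, on paper: the energy of that exchange is the trifluoromethyl member's reaction energy less the trimethylsilyl member's.

From electronic energy to the zero-point-corrected energy, +5.8 kcal/mol is the shift of the trimethylsilyl member's reaction energy and +5.7 kcal/mol that of the trifluoromethyl member's; with its sign, the difference is -7.7 kcal/mol before and -7.8 kcal/mol after the change, 0.1 kcal/mol apart.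

In this class, where 333 pairs of 229 reactions are counted, this change of the kind of energy shifts a reaction energy by 5.6 kcal/mol and the difference within a pair by 0.1 kcal/mol, median sizes; in eight pairs out of ten the difference changes by at most 0.3 kcal/mol; for the 217 pairs that can be ranked in electronic energy, the ranking in the zero-point-corrected energy is the same in 214, reversed in none and too close to call in 3; this pair was itself counted.

If a further pair from the class is to be judged, the difference in electronic energy serves as the estimate in the zero-point-corrected energy, to within 0.3 kcal/mol eight times out of ten; the ranking is kept in 214 of 217 ranked pairs; single reaction energies are shifted at least twice as much, 5.6 kcal/mol against 0.1 kcal/mol in the median; whether the harmonic treatment is right in itself, these counts do not say.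

In this pair the difference changes by 0.1 kcal/mol, within the rule's 0.3 kcal/mol; the trifluoromethyl member stays the lower member, in electronic energy and in the zero-point-corrected energy.

How often such an estimate holds was counted on some computed cases of the class; for further cases it may hold less often.

B3LYP-D3(BJ)/def2-SVP puts the electronic reaction energies too low: on the same geometries ωB97M-V/def2-TZVP gives -52.7 kcal/mol for the trimethylsilyl member and -61.8 kcal/mol for the trifluoromethyl member.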